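Notes to self, reading the drawing: `C[N-:2][N+:4]#[C:9]c1ccccc1.c1coc([CH:6]=[O:1])n1>>C[N:2]1[N:4]=[C:9](c2ccccc2)[O:1][C@@H:6]1c1ncco1`. On the left-hand molecule, N2 carries a methyl group and the formal negative charge, N4 carries the formal positive charge, and C9 carries a phenyl ring. On the other molecule, C6 is an aldehyde carbon: it bears one hydrogen, the carbonyl oxygen O1 and a ring. That ring has five atoms, one oxygen and one nitrogen among them, and C6 sits on the ring carbon lying between those two. Partner A is `C[N-:2][N+:4]#[C:9]c1ccccc1`, which bears N2, N4 and C9, and partner B is `[O:1]=[CH:6]c1ncco1`, which bears O1 and C6.

The step drawn here, read from left to right, is a 1,3-dipolar cycloaddition of a nitrile imine to a carbonyl group.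

Bookkeeping from the structures: the new bonds are C9-O1 and N2-C6, and no bond is drawn as breaking. The product holds a new five-membered ring. Its members are N2, N4, C9, O1 and C6. O1-C6 drops to a single bond, and C9-N4 is drawn triple on the left and double on the right. Still open: how long are the two new bonds at the saddle point, how far has each come, which partner gives electrons, and how high is the barrier?

Geometry comes next. The optimised saddle point, with a single imaginary frequency of 279i cm-1, has the reacting atoms in a ring of five, with C9-O1 at 2.16 Å and N2-C6 at 2.12 Å at the transition state. For scale, the product has C9-O1 measuring 1.38 Å at the product end of the path and N2-C6 measuring 1.47 Å.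

How far has each bond come? The bond orders are of Wiberg's kind, in the IAO basis and the charges are IAO charges, at B3LYP-D3(BJ)/def2-SVP. Here the bond order of N2-C6 at the transition state, 0.32, is larger than that of C9-O1, 0.22. In terms of progress, C9-O1 has made 21% of its change in bond order at the transition state, and N2-C6 has made 33% of its change in bond order. On average the two forming bonds stand at 27% of their change in bond order, and the transition state is early. The old multiple bonds are still there in the same structure, which has a C9-N4 bond order of 2.13 at the transition state and an O1-C6 bond order of 1.57. What about the course of the path? Along the path the bonds change in one stage.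

Which partner gives electrons? Partner A has given up 0.24 e of charge at the transition state, and partner B has taken up 0.24 e of charge at the transition state. And the frontier orbitals? The gap from the HOMO of partner B to the LUMO of partner A at B3LYP-D3(BJ)/def2-SVP, 6.1 eV, is larger than the gap from the HOMO of partner A to the LUMO of partner B at B3LYP-D3(BJ)/def2-SVP, 3.5 eV.

Now the energies. The level is PBE0-D3(BJ)/def2-TZVP//B3LYP-D3(BJ)/def2-SVP in the gas phase, the energies are given in electronic energy and a barrier is counted from the complex of the two partners, unless something else is named. How high is the climb? The calculation gives a barrier that comes to 4.8 kcal/mol above the complex of the two partners, in electronic energy at PBE0-D3(BJ)/def2-TZVP//B3LYP-D3(BJ)/def2-SVP in the gas phase. And where does the step end? The computed path closes with a reaction energy of -51.3 kcal/mol between the minima at the two ends of the path, in electronic energy at PBE0-D3(BJ)/def2-TZVP//B3LYP-D3(BJ)/def2-SVP in the gas phase.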